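`CC[C:5]1=[CH:1][C:7](=[O:6])[C:2](=[O:9])[O:10]1>>CC[C:5]([CH:1]=[C:7]=[O:6])=[O:10].[C-:2]#[O+:9]`

`FC(F)[C:5]1=[CH:1][C:7](=[O:6])[C:2](=[O:9])[O:10]1>>FC(F)[C:5]([CH:1]=[C:7]=[O:6])=[O:10].[C-:2]#[O+:9]`

The pair shown is made of two reactions of a single class: from left to right as drawn, a loss of carbon monoxide from a furan-2,3-dione to an alpha-oxoketene each time.

The ethyl member and the difluoromethyl member share one ring and one set of labels. On the left-hand side of each stands a single molecule: a five-membered ring of C5, C1, C7, C2 and O10, with the carbonyl oxygen O6 on C7 and the carbonyl oxygen O9 on C2. On the right-hand side of each stand two molecules. One is an open chain, in which O10 is a carbonyl oxygen on C5, C1 links C5 to C7, and O6 ends the chain on C7. The other is carbon monoxide, made of C2 and O9.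

Two bonds break: O10-C2 and C2-C7. No bond on the right-hand side joins atoms that were apart on the left. Four bonds between atoms already joined change as drawn: O10-C5 rises to a double bond, C7-C1 rises to a double bond, C1-C5 drops to a single bond, and C2-O9 rises to a triple bond.

The one group changed is the group on C5: ethyl in the ethyl member, difluoromethyl in the difluoromethyl member. Joined through its own carbon, it sits on C5 on both sides, directly on an atom whose bonds change: in the ring beside O10 and C1, in the open chain on the carbonyl carbon beside C1.

Both reaction energies are defined alike: the difference between the separate, relaxed molecules of the two sides, with the left-hand side subtracted; neither the kind of energy nor the level changes: each number is an electronic reaction energy at B3LYP-D3(BJ)/def2-SVP; the four numbers rest on the structures optimised in the gas phase; lower means more negative or less positive, and a lower member is named only where the two differ by more than 1.0 kcal/mol.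

In the gas phase the ethyl member shows a reaction energy of 20.6 kcal/mol, the difluoromethyl member one of 16.5 kcal/mol; the difluoromethyl member's reaction energy is the lower of the two, by 4.1 kcal/mol.

Taken in a conductor-like polarizable continuum model of toluene, the reaction energy is 21.5 kcal/mol in the ethyl member's case and 17.3 kcal/mol in the difluoromethyl member's: a difference of 4.2 kcal/mol, and the difluoromethyl member lies lower.

On paper, the difluoromethyl member's reaction forwards and the ethyl member's backwards add up to an exchange, whose energy is the difluoromethyl member's reaction energy less the ethyl member's.

The step from the gas phase to the conductor-like model of toluene changes the reaction energy of the ethyl member by +0.9 kcal/mol and that of the difluoromethyl member by +0.8 kcal/mol; the difference was -4.1 kcal/mol and becomes -4.2 kcal/mol: a change of 0.1 kcal/mol.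

From 235 reactions of this class 341 pairs were formed and counted: signs aside, the median is 0.9 kcal/mol for a reaction energy's shift and 0.2 kcal/mol for a difference's change, and 0.5 kcal/mol bounds the change in eight pairs out of ten; a lower member is named in the gas phase in 196 pairs; in the conductor-like model of toluene that member stays lower in 190, gives way in none, and the call is too close in 6; this pair is part of that count.

For a pair of the class that was not counted, take the difference as it stands in the gas phase and use that value in the conductor-like model of toluene: eight pairs out of ten stay within 0.5 kcal/mol; the ranking is kept in 190 of 196 ranked pairs; single reaction energies are shifted at least twice as much, 0.9 kcal/mol against 0.2 kcal/mol in the median; the counts compare one setting with the other and give no verdict on the continuum model.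

This pair: a change of 0.1 kcal/mol in the difference, within the 0.5 kcal/mol that covers eight pairs in ten; in the gas phase as in the conductor-like model of toluene, the lower reaction energy belongs to the difluoromethyl member.

How often such an estimate holds was counted on some computed cases of the class; for further cases it may hold less often.

B3LYP-D3(BJ)/def2-SVP puts the gas-phase reaction energies too high: on the same geometries ωB97M-V/def2-TZVP gives +13.5 kcal/mol for the ethyl member and +9.9 kcal/mol for the difluoromethyl member.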